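Notes on this one, for later. What the forecaster could see: the structures, the bonds that change, the level, the medium and what was asked. What it could not see: any number from the calculation.

The step as drawn runs `C[C@@H:2]1[O:3][C:5](=O)[CH2:4][CH:9]=[C:1]1c1ccc(Br)cc1>>C/[CH:2]=[C:1](/c1ccc(Br)cc1)[CH:9]=[CH2:4].O=[C:5]=[O:3]`.

As drawn, from left to right, this step is a retro-hetero-Diels-Alder loss of carbon dioxide from a 3,6-dihydro-2-pyranone to a diene.

Reading the ring off the drawing comes first. It has six atoms, and going round they are C2, O3, C5, C4, C9 and C1. C2 bears a methyl group and one hydrogen. C1 bears the phenyl ring with bromine in the para position. C5 is the carbonyl carbon, bonded to O3 and to C4, and its carbonyl oxygen stays outside the ring. C4 is a methylene carbon between C5 and C9. C9-C1 is the one double bond in the ring.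

Two bonds break, C4-C5 and C2-O3. That cuts the ring into two pieces. C5 leaves with O3 and the carbonyl oxygen as carbon dioxide, and the other four ring atoms stay joined as the chain C2, C1, C9, C4. In the drawn products C1-C2 rises to a double bond, C4-C9 rises to a double bond, C9-C1 drops to a single bond and O3-C5 rises to a double bond.

Now the forecast. The forecaster reasoned that six electrons would move around the ring. It pictured both breaking bonds lengthening in the same transition state. The forecaster thought that the two bonds would differ electronically. It reasoned that C2 could carry some positive character and that O3 would readily take up electron density. The forecaster judged C4-C5 the harder bond to break, as a carbon-carbon bond next to the carbonyl. It expected the two bonds to differ at the transition state, and it guessed a separate length for each.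

For the energy, the forecaster reasoned that two partly broken sigma bonds would cost energy at the transition state. It thought the aryl group on C1 and the methyl group on C2 would bring the barrier down somewhat by stabilising the developing diene. From these two points the forecaster inferred a single figure for the electronic barrier. The forecaster reasoned that the release of carbon dioxide and the gain in entropy would drive the step, so the transition state should not be very late. It concluded that the transition state would be central.

Now the calculation, starting from the same structures. Barriers are counted from the minimum at the reactant end of the path; unless something else is named they are given in electronic energy, in the gas phase, at ωB97M-V/def2-TZVP//B3LYP-D3(BJ)/def2-SVP.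

A quick look at the medium comes before the main number. Going from the gas phase to a conductor-like polarizable continuum model of toluene at B3LYP-D3(BJ)/def2-SVP, in electronic energy, moves the barrier, counted from the reactant at its lowest located minimum, by 0.9 kcal/mol, which counts as about the same. For the second medium, going from the gas phase to a conductor-like polarizable continuum model of acetonitrile at B3LYP-D3(BJ)/def2-SVP, in electronic energy, lowers the barrier, counted from the reactant at its lowest located minimum, by 1.7 kcal/mol.

Next, how high the saddle point stands, level by level. The barrier in electronic energy above the minimum at the reactant end of the path in the gas phase, always with the saddle point and the minima on both sides as optimised at B3LYP-D3(BJ)/def2-SVP, comes to 44.7 kcal/mol at B3LYP-D3(BJ)/def2-SVP, 44.5 kcal/mol at B3LYP/6-31G(d), 53.6 kcal/mol at M06-2X/6-31G(d), 49.5 kcal/mol at ωB97X-D/def2-TZVP and 50.6 kcal/mol at ωB97M-V/def2-TZVP. The blind forecast of 36.0 kcal/mol for the barrier in electronic energy above the minimum at the reactant end of the path at ωB97M-V/def2-TZVP//B3LYP-D3(BJ)/def2-SVP in the gas phase was 14.6 kcal/mol too low.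

The two ends of the step are separated by a reaction energy of 3.2 kcal/mol in electronic energy between the minima at the two ends of the path at ωB97M-V/def2-TZVP//B3LYP-D3(BJ)/def2-SVP in the gas phase.

Then the geometry, one breaking bond at a time. The carbon-carbon bond starts from a C4-C5 distance of 1.52 Å at the reactant end of the path and reaches a C4-C5 distance of 1.81 Å at the transition state. The forecast of 2.25 Å for C4-C5 was 0.44 Å too long.

The carbon-oxygen bond goes from a C2-O3 distance of 1.44 Å at the reactant end of the path to a C2-O3 distance of 2.21 Å at the transition state. The forecast of 2.05 Å for C2-O3 was 0.16 Å too short.

Lengths alone leave open how far each bond has come, so bond orders are the next thing to note. Charges are IAO charges and bond orders are Wiberg bond orders in the IAO basis, at B3LYP-D3(BJ)/def2-SVP. The saddle point has C4-C5 with a bond order of 0.58 at the transition state and C2-O3 with a bond order of 0.25. The four ring bonds that stay bonded are worth writing down too. The same structure has C4-C9 with a bond order of 1.32, C1-C2 with a bond order of 1.40 and O3-C5 with a bond order of 1.53. Beside them stands C9-C1 with a bond order of 1.40.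

Last question for these notes: what does the transition state look like? The path runs in one stage. C4-C5 stands at 40% of its change in bond order at the transition state, and C2-O3 stands at 73% of its change in bond order. C2-O3 is further along than C4-C5 at the transition state. The two breaking bonds have made 56% of their change in bond order on average at the transition state, with a synchronicity of 0.71 at the transition state. The blind forecast that the transition state would be central holds: the saddle point is central.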